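A: Here is the step. `[RhH2+:5]<-1<-2(<-[P:4](CCC[P:2]1(c1ccccc1)c1ccccc1)(c1ccccc1)c1ccccc1)(<-[CH2:3]=[CH:1]2Cc1ccc(OC(c2ccccn2)=O)c(OC)c1)<-[OH]C>>[RhH+:5]<-1(<-[OH]C)(<-[P:4](c2ccccc2)(c2ccccc2)CCC[P:2]1(c1ccccc1)c1ccccc1)[C@H:1](Cc1ccc(c(OC)c1)OC(c1ncccc1)=O)[CH3:3]` Which bonds change?

B: C3-H5 forms, and Rh5-H5 and Rh5-C3 pass into an agostic contact. The step is an insertion of an alkene into one rhodium-hydrogen bond of a cationic dihydride.

A: What sits on the metal?

B: The ligands of Rh5 at the start include bis(diphenylphosphino)propane and methanol. Besides these, Rh5 holds H5, a further hydride, and the alkene of C1 and C3 side-on. The diphosphine closes a six-membered ring with Rh5. C1 carries a benzyl group whose ring holds a methoxy group and an ester of a pyridine acid. The whole bears a single positive charge in all, and the counterion was left out. At the start the alkene is already lined up with the bond from Rh5 to H5.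

A: Where do the numbers come from?

B: Behind both geometries and energies stands a neural network potential, OrbMol v2. One arrangement of the ligands was computed.

A: A forecaster also took on this step. It saw the structures, the kind of step and a remark on the starting form, and no number. What was its thinking?

B: The forecaster reasoned that the positive charge made the alkene a good donor and left H5 weakly held, especially if it sat opposite a strong phosphorus donor. With little reorganisation needed, it judged the barrier small, though the secondary alkyl left on C1 added some crowding against the phenyl groups of the chelate and pushed the barrier up a little. It gave the remote ester and pyridine little electronic weight, allowing them at most some dispersion contact in the gas phase. It saw a rhodium-hydrogen bond and the alkene pi bond traded for a strong carbon-hydrogen bond, which favoured the product. Yet that product was an unsaturated alkyl hydride that had lost the alkene's donation and could win back only part of it through an agostic contact or a shift of its ligands, with methanol staying on to help, and the forecaster settled on moderate exothermicity. It pictured the saddle point as fairly early, with H5 still near the metal.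

A: How does H5 travel in the calculation?

B: Rh5-H5 is 1.57 Å in the first minimum, 1.61 Å in the transition structure and 1.82 Å in the second minimum. On Rh5-H5 in the transition state the forecaster offered 1.68 Å, which is 0.07 Å too long.

A: And at the carbon end?

B: C3-H5 is 1.19 Å in the second minimum. The saddle-point length of C3-H5 is left out, as the method fixes it less well. At the saddle point Rh5-C3 stands at 2.23 Å; it is 2.27 Å in the first minimum and 2.30 Å in the second minimum. Though it is not drawn, at the end H5 and C3 are still held by Rh5, an agostic contact.

A: What do the alkene carbons and the other metal contacts do?

B: In the first minimum C1-C3 is 1.37 Å, at the saddle point 1.42 Å, in the second minimum 1.49 Å. At the saddle point Rh5-C1 is 2.17 Å, in the second minimum 2.08 Å. Rh5-P2 is 2.27 Å in the first minimum, 2.31 Å in the transition structure and 2.36 Å in the second minimum. At the transition state Rh5-P4 stands at 2.34 Å; it is 2.40 Å in the first minimum and 2.25 Å in the second minimum.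

A: What goes into the energies?

B: OrbMol v2 approximates ωB97M-V/def2-TZVPD, and a small network taught at this level on similar steps corrected the electronic energies. Zero-point energy is left out of the electronic energies, while a hydrogen moves in this step. Gas-phase electronic energy is meant, counted from the starting minimum. The step takes a climb of 3.4 kcal/mol to the saddle point. The barrier rests on one starting conformer. The guess for the barrier, 6.0 kcal/mol, turned out 2.6 kcal/mol too high.

A: And the end of the step?

B: Counted from the start, the final form is 1.2 kcal/mol lower. The forecast of -10.0 kcal/mol for the end minus the start turned out 8.8 kcal/mol too low. The calculation gives 4.6 kcal/mol for the reverse step.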